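How high is the barrier of the step drawn below, and from what, at which level and in which medium is that number counted? In `C[N:9]([C:1](=[O:7])C(F)(F)F)[Si:6](C)(C)C`, N9 bears a methyl group, the trimethylsilyl group through Si6, and the carbon C1; C1 bears the trifluoromethyl group and the doubly bonded O7. The reaction as drawn is `C[N:9]([C:1](C(F)(F)F)=[O:7])[Si:6](C)(C)C>>C/[N:9]=[C:1](\C(F)(F)F)[O:7][Si:6](C)(C)C`.

The step drawn here, read from left to right, is a 1,3-shift of a silyl group from nitrogen to oxygen. Si6-O7 forms, Si6-N9 breaks, N9-C1 rises to a double bond and C1-O7 drops to a single bond.

The forecaster pictured silicon bonded briefly to both nitrogen and oxygen at the saddle point. It reasoned that silicon would expand its coordination readily, so that this bridged arrangement should not cost much. The forecaster expected a cost from acute angles in the ring and from the amide conjugation given up. It argued that the trifluoromethyl group should lower the barrier further by reducing that conjugation, a premise that is probably mistaken, since this group tends to maintain or strengthen the nitrogen's donation into the carbonyl. The forecaster reasoned that the strong silicon-oxygen bond should favour the product over the silicon-nitrogen bond. It thought the trifluoromethyl group would destabilise the amide form. It expected the loss of amide conjugation to oppose both effects. The forecaster concluded that these terms would nearly cancel, with the product slightly lower in energy.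

As to the convention, what follows is electronic energy at ωB97M-V/def2-TZVP on geometries from B3LYP-D3(BJ)/def2-SVP in the gas phase wherever nothing else is named, with each barrier counted from the reactant at its lowest located minimum. The saddle point has a barrier in electronic energy above the reactant at its lowest located minimum at ωB97M-V/def2-TZVP//B3LYP-D3(BJ)/def2-SVP in the gas phase that comes to 18.9 kcal/mol. The blind forecast of 25.0 kcal/mol for the barrier in electronic energy above the reactant at its lowest located minimum at ωB97M-V/def2-TZVP//B3LYP-D3(BJ)/def2-SVP in the gas phase lies 6.1 kcal/mol over the calculated value.

The minimum at the reactant end of the path is a starting point of its own, and the calculation finds a barrier in electronic energy above the minimum at the reactant end of the path at ωB97M-V/def2-TZVP//B3LYP-D3(BJ)/def2-SVP in the gas phase that comes to 18.9 kcal/mol.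

Turning to the level, keeping the structures of the saddle point and of the minima on both sides as B3LYP-D3(BJ)/def2-SVP gave them, the barrier in electronic energy above the reactant at its lowest located minimum in the gas phase is 20.8 kcal/mol at B3LYP-D3(BJ)/def2-SVP, 19.7 kcal/mol at B3LYP-D3(BJ)/6-31G(d), 22.1 kcal/mol at ωB97X-D/6-311+G(d,p) and 18.9 kcal/mol at ωB97M-V/def2-TZVP. Against the level of the geometries, one smaller basis comes first: in electronic energy in the gas phase, the change from B3LYP-D3(BJ)/def2-SVP to B3LYP-D3(BJ)/6-31G(d)//B3LYP-D3(BJ)/def2-SVP lowers the barrier, counted from the reactant at its lowest located minimum, by 1.1 kcal/mol. The other functional follows: in electronic energy in the gas phase, the change from B3LYP-D3(BJ)/def2-SVP to ωB97X-D/6-311+G(d,p)//B3LYP-D3(BJ)/def2-SVP raises the barrier, counted from the reactant at its lowest located minimum, by 1.3 kcal/mol.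

The continuum media come last. Going from the gas phase to a conductor-like polarizable continuum model of acetonitrile at B3LYP-D3(BJ)/def2-SVP, in electronic energy, raises the barrier, counted from the reactant at its lowest located minimum, by 1.3 kcal/mol, and going from the gas phase to the SMD (solvation model based on density) continuum model of acetonitrile at B3LYP-D3(BJ)/def2-SVP, in electronic energy, raises the barrier, counted from the reactant at its lowest located minimum, by 1.1 kcal/mol. Then comes the second solvent: going from the gas phase to a conductor-like polarizable continuum model of toluene at B3LYP-D3(BJ)/def2-SVP, in electronic energy, moves the barrier, counted from the reactant at its lowest located minimum, by 0.7 kcal/mol, which counts as about the same, and going from the gas phase to the SMD (solvation model based on density) continuum model of toluene at B3LYP-D3(BJ)/def2-SVP, in electronic energy, moves the barrier, counted from the reactant at its lowest located minimum, by 0.5 kcal/mol, which counts as about the same.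

The step ends with a reaction energy of 3.9 kcal/mol in electronic energy between the minima at the two ends of the path at B3LYP-D3(BJ)/def2-SVP in the gas phase. It shows a reaction energy of 2.1 kcal/mol in electronic energy between the minima at the two ends of the path at ωB97M-V/def2-TZVP//B3LYP-D3(BJ)/def2-SVP in the gas phase. It also has a reaction energy of 2.1 kcal/mol in electronic energy between the separate, relaxed molecules of the two sides at ωB97M-V/def2-TZVP//B3LYP-D3(BJ)/def2-SVP in the gas phase. The blind forecast of -2.0 kcal/mol for the reaction energy in electronic energy between the separate, relaxed molecules of the two sides at ωB97M-V/def2-TZVP//B3LYP-D3(BJ)/def2-SVP in the gas phase lies 4.1 kcal/mol under the calculated value.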